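Student: How far have the two new bonds come at the transition state of this step, and how high is the barrier?

Tutor: Start from the drawing, because everything we ask comes out of it: `CO/[CH:4]=[CH:8]/[CH:1]=[CH2:3].O=[N+]([O-])[C:5]1=[CH:7]CCC1>>CO[C@@H:4]1[CH:8]=[CH:1][CH2:3][C@:5]2([N+](=O)[O-])CCC[C@H:7]12`. Here partner A is `[CH2:3]=[CH:1]/[CH:8]=[CH:4]/OC`, which bears C1, C3, C4 and C8, and partner B is `O=[N+]([O-])[C:5]1=[CH:7]CCC1`, which bears C5 and C7. The step drawn here, read from left to right, is a Diels-Alder reaction. The ring that holds the reacting double bond sits under the diene's two inner atoms, and the group on that ring's reacting carbon points away from them.

Now read the atoms. In partner A, C3 is a methylene end, double-bonded to C1; C1 is joined to C8; C8 is double-bonded to C4; and C4 carries the methoxy group. In partner B, C5 and C7 are the two ends of the double bond in a five-membered ring. C5 carries the nitro group, and C7 carries a hydrogen. Joining the ends gives the new bonds, C3-C5 and C4-C7, so a six-membered ring closes through C3, C1, C8, C4, C7 and C5. In the drawn product, C1-C8 has become the double bond, while C3-C1, C8-C4 and C5-C7 are single bonds.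

That leaves several open questions. Does all of this happen in a single passage? How long are the new bonds at the saddle point? Which partner gives up electrons?

Take the passage itself: along the path the bonds change in one stage. The optimised saddle point, with a single imaginary frequency of 457i cm-1, has C3-C5 at 2.30 Å and C4-C7 at 2.19 Å at the transition state. For scale, compare C3-C5 at 1.56 Å at the product end of the path and C4-C7 at 1.55 Å.

How far is that in terms of bonding? Bond orders are Wiberg bond orders in the IAO basis and charges are IAO charges, at B3LYP-D3(BJ)/def2-SVP. In those terms, on average the two forming bonds stand at 34% of their change in bond order at the transition state. What of the chain of partner A? The optimised structure has a bond order of 1.52 for C3-C1, a bond order of 1.39 for C1-C8 and a bond order of 1.40 for C8-C4. Where does this place the saddle point between the two ends of the path? Here the transition state is early.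

Next, the flow of electrons. In the calculation, partner A has given up 0.15 e of charge at the transition state, and partner B has taken up 0.15 e of charge at the transition state. And the orbitals of the two partners? The gap from the HOMO of partner B to the LUMO of partner A at B3LYP-D3(BJ)/def2-SVP, 7.1 eV, is larger than the gap from the HOMO of partner A to the LUMO of partner B at B3LYP-D3(BJ)/def2-SVP, 3.3 eV.

Now your second question, the height. What follows is electronic energy at ωB97X-D/def2-TZVP on geometries from B3LYP-D3(BJ)/def2-SVP in the gas phase, with each barrier counted from the separated molecules, wherever nothing else is named. The climb comes out as a barrier of 19.1 kcal/mol at ωB97X-D/def2-TZVP//B3LYP-D3(BJ)/def2-SVP in the gas phase, in electronic energy, above the separated molecules.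

What does it cost to bend each partner into shape, and what does their contact return? The 20.5 kcal/mol of electronic energy to distort partner A, the 12.3 kcal/mol of electronic energy to distort partner B and the electronic interaction energy of -22.8 kcal/mol between them add up to the barrier of 10.0 kcal/mol in electronic energy above the separated molecules at B3LYP-D3(BJ)/def2-SVP in the gas phase.

And where does the step end? The path closes with a reaction energy of -40.2 kcal/mol at ωB97X-D/def2-TZVP//B3LYP-D3(BJ)/def2-SVP in the gas phase, in electronic energy, between the separate, relaxed molecules of the two sides.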